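`c1ccc([N+:4](=[CH2:9])[O-:5])cc1.C[C:8]#[C:6]c1ncco1`

What happens to the barrier of this nitrone cycloaddition when the group on C6 of the alkyne is changed, and what else changes along with it?

That is a good question to take slowly, and the place to begin is the drawing. Here is the oxazol-2-yl member: `c1ccc([N+:4](=[CH2:9])[O-:5])cc1.C[C:8]#[C:6]c1ncco1>>C[C:8]1=[C:6](c2ncco2)[CH2:9][N:4](c2ccccc2)[O:5]1`. The nitrone `[CH2:9]=[N+:4]([O-:5])c1ccccc1` is the same in all four members. Its nitrogen, N4, carries a formal positive charge and a phenyl ring. O5 sits on N4 with a formal negative charge, and C9 is a methylene carbon joined to N4 by a double bond. The alkyne `C[C:8]#[C:6]c1ncco1` has a methyl group on C8, and that methyl group also stays the same throughout. The only thing that varies is the group on C6, and it sits directly on a reacting atom.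

Now follow the atoms. C9 and O5 are the two ends of the nitrone that react, and C6 and C8 are the two ends of the triple bond. C9-C6 forms and O5-C8 forms, and C9-N4 drops to a single bond. The triple bond C6-C8 becomes a double bond. At the transition state the reacting atoms form a ring of five atoms, and that ring survives in the product `C[C:8]1=[C:6](c2ncco2)[CH2:9][N:4](c2ccccc2)[O:5]1`, where C6 keeps its group and C8 keeps its methyl group.

Next, compare the groups on C6. Three of them are five-membered rings joined to C6 through a ring carbon. In the oxazol-2-yl group that carbon stands between the ring nitrogen and the ring oxygen. In the 2-furyl alkyne `C[C:8]#[C:6]c1ccco1` it stands next to the ring oxygen. In the 3-furyl alkyne `C[C:8]#[C:6]c1ccoc1` one ring carbon lies between it and the ring oxygen. The fourth alkyne, `C[C:8]#[C:6]CC#N`, has no ring on C6 at all: a methylene carbon stands between C6 and the cyano group.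

Before any energy, let us hear a blind forecast made from the structures alone. The forecaster reasoned that the alkyne would act as the electron-accepting partner, and that a group pulling density out of the triple bond would lower the barrier. It reasoned that the electron-poor attachment carbon of the oxazol-2-yl group would give the best acceptor and the lowest barrier. The 2-furyl group should also conjugate with the triple bond, but its electron-rich ring should offer a smaller gain. The forecaster expected weaker conjugation from the 3-furyl group, which would place that member a little above the 2-furyl member. The forecaster judged that a saturated carbon would leave the cyano group only an inductive pull, and that the cyanomethyl member would have the highest barrier.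

Now we can turn to the energies. Unless something else is named, barriers are counted from the complex of the two partners and given in electronic energy, in the gas phase, at ωB97M-V/def2-TZVP//B3LYP-D3(BJ)/def2-SVP. The blind forecast that the barriers would rise in the order the oxazol-2-yl member, the 2-furyl member, the 3-furyl member and the cyanomethyl member does not hold: in rising order of the barrier in electronic energy above the complex of the two partners at ωB97M-V/def2-TZVP//B3LYP-D3(BJ)/def2-SVP in the gas phase: the oxazol-2-yl member, 15.3 kcal/mol; the 2-furyl member, 16.7 kcal/mol, and the cyanomethyl member, 17.5 kcal/mol, about the same; the 3-furyl member, 18.7 kcal/mol. Across the four, the calculation arrives at a range of 3.4 kcal/mol between the lowest and the highest value of the barrier in electronic energy above the complex of the two partners at ωB97M-V/def2-TZVP//B3LYP-D3(BJ)/def2-SVP in the gas phase in the series.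

Let us take one other quantity at a time, beginning with the ring closure as a whole. For the overall step, in rising order of the reaction energy in electronic energy between the minima at the two ends of the path at ωB97M-V/def2-TZVP//B3LYP-D3(BJ)/def2-SVP in the gas phase: the oxazol-2-yl member, -50.4 kcal/mol; the cyanomethyl member, -47.6 kcal/mol, and the 2-furyl member, -46.8 kcal/mol, about the same; the 3-furyl member, -45.5 kcal/mol.

Does the reaction energy go along with the barrier here?

Among the four members, in every pair that differs in both, the lower barrier in electronic energy above the complex of the two partners at ωB97M-V/def2-TZVP//B3LYP-D3(BJ)/def2-SVP in the gas phase goes with the lower reaction energy between the minima at the two ends of the path.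

The next thing to ask about is the structure at the saddle point. By bond order is meant the Wiberg bond order in the IAO basis, by charge the IAO charge, at B3LYP-D3(BJ)/def2-SVP. In the computed structures, the transition state is early in all four members. On average the two forming bonds stand at 29% of their change in bond order at the transition state of the oxazol-2-yl member, and on average the two forming bonds stand at 28% of their change in bond order at the transition state of the 2-furyl member. Turning to the remaining two, on average the two forming bonds stand at 29% of their change in bond order at the transition state of the 3-furyl member, and on average the two forming bonds stand at 30% of their change in bond order at the transition state of the cyanomethyl member. The 2-furyl member has one fact of its own to add: C9-C6 and O5-C8 are about equally far along at the transition state of the 2-furyl member.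

How evenly do the bonds change? The oxazol-2-yl member has a synchronicity of 0.89 at the transition state of the oxazol-2-yl member, and the 2-furyl member has a synchronicity of 0.91 at the transition state of the 2-furyl member. The 3-furyl member has a synchronicity of 0.91 at the transition state of the 3-furyl member, and the cyanomethyl member has a synchronicity of 0.87 at the transition state of the cyanomethyl member.

Last come the charges, taken atom by atom. The carbon bearing the varied group shows -0.14 e on C6 at the transition state of the oxazol-2-yl member and -0.13 e on C6 at the transition state of the 2-furyl member. In the other two members it shows -0.11 e on C6 at the transition state of the 3-furyl member and -0.12 e on C6 at the transition state of the cyanomethyl member. At the methyl-bearing carbon, in rising order of the charge on C8 at the transition state: the 2-furyl member, 0.04 e, and the 3-furyl member, 0.04 e, and the cyanomethyl member, 0.04 e, about the same; the oxazol-2-yl member, 0.07 e.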